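At the reactant end of the path lies the beta-lactam `CC(C)CN1CC(C)(C)C1=O`, a four-membered ring. With labels on the reacting atoms, the step is drawn as `CC(C)C[N:2]1[CH2:1][C:7](C)(C)[C:6]1=O>>CC(C)C[N:2]=[C:6]=O.C[C:7](C)=[CH2:1]`.

The step drawn here, read from left to right, is a [2+2] cycloreversion of a beta-lactam to an alkene and an isocyanate.

Going round the ring from the nitrogen N2, one meets the methylene carbon C1, then the quaternary carbon C7 with its two methyl groups, then the carbonyl carbon C6, which is bonded to N2 again. Outside the ring, N2 carries an isobutyl group and C6 carries the carbonyl oxygen. C1 bears two hydrogens, while C7 bears none.

Two bonds of the ring break: C7-C6 and C1-N2. Each of the four ring atoms therefore keeps one ring neighbour, and the ring divides into two pairs, C1 with C7 and N2 with C6. C7-C1 rises to a double bond, which gives the alkene `[CH2:1]=[C:7](C)C`, with a methylene end at C1 and both methyl groups still on C7. N2-C6 rises to a double bond, which gives the isocyanate `CC(C)C[N:2]=[C:6]=O`. In it, N2 has two neighbours, C6 and the first carbon of the isobutyl group, and C6 has two neighbours, N2 and the oxygen. Neither side of the drawn reaction holds a formal charge.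

Following this step along its path calls for energies and bond orders. Here the level is B3LYP-D3(BJ)/def2-SVP in the gas phase, energies are told in electronic energy and a barrier is measured from the minimum at the reactant end of the path, save where something else is named. Charges are IAO charges and bond orders are Wiberg bond orders in the IAO basis.

The two bonds to look at are C7-C6 and C1-N2. In the calculation, 4% into the stretch of the path in which the bonds change, the electronic energy at B3LYP-D3(BJ)/def2-SVP in the gas phase stands at 24.4 kcal/mol above the minimum at the reactant end of the path; C7-C6 is 1.54 Å long (bond order 0.88), C1-N2 is 1.73 Å long (0.87).

How high is the highest point of the path? The calculation gives a barrier of 57.3 kcal/mol at B3LYP-D3(BJ)/def2-SVP in the gas phase, in electronic energy, above the minimum at the reactant end of the path. Beside it stands a barrier of 60.1 kcal/mol at ωB97M-V/def2-TZVP//B3LYP-D3(BJ)/def2-SVP in the gas phase, in electronic energy, above the minimum at the reactant end of the path.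

Where does the transition state lie? 65% of the stretch of the path in which the bonds change lies before the transition state.

How far have the bond changes come there? Judged by how far the bond changes have come at the transition state, 65% on average (under 40% early, over 60% late), the transition state is late; the per cent of the stretch says where it lies on the way, which is another measure. The path runs in one stage.

C7-C6 and C1-N2 are again the bonds to look at. On the computed path, 98% into the stretch of the path in which the bonds change, the electronic energy at B3LYP-D3(BJ)/def2-SVP in the gas phase stands at 43.5 kcal/mol above the minimum at the reactant end of the path; C7-C6 is 2.29 Å long (bond order 0.08), C1-N2 is 2.40 Å long (0.02).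

From the point at 98% of that stretch the energy has 33.5 kcal/mol yet to fall to the minimum at the product end of the path.

The step comes out with a reaction energy of 10.0 kcal/mol at B3LYP-D3(BJ)/def2-SVP in the gas phase, in electronic energy, between the minima at the two ends of the path.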